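`C/[N:4]=[N+:6](\C)[N-:7]c1ccccc1.C[C:2]#[CH:9]>>C[N:4]1[N:6](C)[N:7](c2ccccc2)[CH:9]=[C:2]1C`

`CCOC(=O)[N-:7]/[N+:6](C)=[N:4]/C.C[C:2]#[CH:9]>>CCOC(=O)[N:7]1[N:6](C)[N:4](C)[C:2](C)=[CH:9]1`

The pair shown is made of two reactions of a single class: from left to right as drawn, a 1,3-dipolar cycloaddition of an azimine to an alkyne each time.

One group separates the two drawings: the phenyl member carries a phenyl group on N7, and the ethoxycarbonyl member carries an ethoxycarbonyl group there, joined to N7 through its carbonyl carbon. The left-hand side of each reaction holds two molecules. One is the azimine, an open chain of N4, N6 and N7 with a methyl group on N4 and another on N6, a formal positive charge on N6 and a formal negative charge on N7. The other is propyne, whose C2 bears a methyl group and whose C9 bears a hydrogen. The right-hand side holds one uncharged molecule, a five-membered ring running through N4, N6, N7, C9 and C2. Two bonds are new in it: N4-C2 forms, and N7-C9 forms. N4-N6 drops to a single bond. C2-C9, a triple bond on the left-hand side, is a double bond on the right-hand side. Both formal charges are gone. On each side of each reaction, the changed group sits directly on N7, an atom that gains one of the new bonds.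

Lower means further towards the negative; at 1.0 kcal/mol or less apart, two reaction energies are too close to call; for both members the reaction energy is taken between the separate, relaxed molecules of the two sides, right-hand side less left-hand side; the reaction energies compared come from the single level B3LYP-D3(BJ)/def2-SVP, for the gas phase; the four numbers rest on the structures optimised at B3LYP-D3(BJ)/def2-SVP, on which the harmonic frequencies are computed at the same level; each free energy is that of ideal gases at 1 atm and 298.15 K; where two molecules become one, the free motion of two is traded for vibration in one, and the entropy so lost puts the reaction energy in free energy above the electronic one.

In electronic energy the reaction energy of the phenyl member is -65.6 kcal/mol and that of the ethoxycarbonyl member -64.0 kcal/mol; the difference comes to 1.6 kcal/mol, and the lower value belongs to the phenyl member.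

Taken in free energy, the reaction energy is -49.3 kcal/mol in the phenyl member's case and -47.1 kcal/mol in the ethoxycarbonyl member's; the phenyl member's reaction energy is the lower of the two, by 2.2 kcal/mol.

Subtracting the phenyl member's reaction energy from the ethoxycarbonyl member's gives the energy of a formal exchange: the ethoxycarbonyl member's reaction forwards, the phenyl member's backwards.

The shifts from electronic energy to free energy are +16.3 kcal/mol (the phenyl member) and +16.9 kcal/mol (the ethoxycarbonyl member); the difference between the two changes by 0.6 kcal/mol, from +1.6 kcal/mol to +2.2 kcal/mol.

The count for this class covers 570 pairs built from 377 reactions: a reaction energy shifts by 17.1 kcal/mol in the median, a difference by 0.7 kcal/mol (sizes only); eight in ten differences change by 1.3 kcal/mol at most; a lower member is named in electronic energy in 447 pairs; in free energy that member stays lower in 418, gives way in 1, and the call is too close in 28; that count includes this pair.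

If a further pair from the class is to be judged, no correction is applied: the difference in electronic energy is taken over in free energy, and eight times out of ten that misses by 1.3 kcal/mol or less; of the 447 ranked pairs the ranking survives in 418; for a single reaction energy the median shift is 17.1 kcal/mol, two times the difference's 0.7 kcal/mol or more; what is measured is the change of the kind of energy, not the error of the harmonic treatment.

Carried over unchanged, this pair's difference would be off by 0.6 kcal/mol, within the 1.3 kcal/mol allowed; in electronic energy as in free energy, the lower reaction energy belongs to the phenyl member.

How often such an estimate holds was counted on some computed cases of the class; for further cases it may hold less often.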